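`N[C:9](N)=[N:8][CH2:2][NH2:1]`

On the left of the drawing, C9 is the carbon of a guanidine: it carries two unlabelled amino groups and a double bond to N8, and N8 has a single bond to the methylene carbon C2, which holds the amino nitrogen N1: `N[C:9](N)=[N:8][CH2:2][NH2:1]>>N[C:9](N)([N:8]=[CH2:2])[NH2:1]`. This step is classed by the bonds that change in it: a carbon-nitrogen bond forms, a carbon-nitrogen bond breaks, a carbon-nitrogen single bond becomes a double bond and a carbon-nitrogen double bond becomes a single bond; the other members are steps that start from one molecule, taken from a public data set and computed anew, that share this pattern. In the steps of one class the same bonds change and the same ones share an atom; the members have at most 10 non-hydrogen atoms.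

The reactant is one small open-chain molecule, a guanidine with an aminomethyl group on N8, built from two carbons and four nitrogens. C2 bears two hydrogens and is bonded to two nitrogens, N1 and N8. N1 bears two hydrogens and is joined to C2 alone. N8 bears no hydrogen. In the step, C9-N1 forms and C2-N1 breaks. C9-N8 drops to a single bond, and C2-N8 rises to a double bond. At the saddle point, C9, N8, C2 and N1 form a ring of four atoms. New in the product are the single bond C9-N1 and the double bond C2-N8: C9 now bears four nitrogens through single bonds, three of them amino groups, and C2 bears two hydrogens and its double bond to N8.

One level throughout, B3LYP-D3(BJ)/def2-SVP, gas phase, geometries and harmonic frequencies included; in this class one molecule passes through the saddle point; each barrier is taken from the minimum at the reactant end of the path. Vibrations keep half a quantum each even at absolute zero: the zero-point energy; its change on the way to the saddle point goes into the barrier. The electronic barrier of this step, 70.3 kcal/mol, becomes 68.0 kcal/mol with zero-point energy: the correction amounts to -2.3 kcal/mol. -1.6 kcal/mol is the median correction over 99 of the class's steps, and -2.5 kcal/mol to -0.8 kcal/mol holds four in five of them; the step told here lies inside that range. The rule to carry over: electronic barrier less 1.6 kcal/mol gives the barrier with zero-point energy, within 0.9 kcal/mol for at least four in five counted steps. 70.3 kcal/mol less 1.6 kcal/mol leaves 68.7 kcal/mol; computed: 68.0 kcal/mol; the gap, 0.7 kcal/mol, lies inside the margin.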